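Every bond stays as it is on both sides of this step, and each atom keeps its neighbours. Here is the molecule: `C(c1c2c([nH]c1)ncnc2N[CH2:8][CH:3]1[CH2:5][CH2:7][N:6]([CH2:1][CH2:9]1)[C:4](=O)[CH:2]=C)(NCc1ccccc1)=O`. The ring that moves is the piperidine, C1-C9-C3-C5-C7-N6, and N6 and C3 face each other across it. N6 carries the amide through C4, and C2 on C4 leads to the terminal alkene. C3 carries C8, a methylene group that leads through an amine nitrogen to a fused pyrrolopyrimidine bearing a benzyl amide.

What happens here is a piperidine ring moving out of its chair. The drawing leaves several things open. Which way does C8 point from C3 in the chair, and is that chair the lower of the two? Where does the ring go from there? Does N6 stay flat under its amide as the ring folds, and does the amide bend about C4-N6 on the way? What does the step cost?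

The origin of the energies and structures is OrbMol v2 (a neural network potential). In the chair, C8 on C3 is axial. Whether this chair is the lower of the two was not computed. From the chair the ring passes to a twist-boat. In the chair the total of the bond angles around N6 is about 360°, at the transition state 360°, in the twist-boat about 360°. At the transition state the departure from flat about C4-N6 comes to about 5°. The potential was fitted to ωB97M-V/def2-TZVPD.

Now for the energies along this path. Counting starts at the starting minimum, in gas-phase electronic energy. The ring crosses a barrier of 5.3 kcal/mol on its way out of the chair. The path was followed from one starting conformer. The step ends 1.8 kcal/mol above its start, and the twist-boat faces a barrier of 3.5 kcal/mol for the way back. The step stops short of the opposite chair, which was not computed.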